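Which bonds have to be made, and which have to change, in `C[C:8](C)=[N+:5]=[N-:4].CC(C)OC[C:3]#[CH:6]>>CC(C)OC[C:3]1=[CH:6][N:4]=[N:5][C:8]1(C)C`? The two new bonds are C8-C3 and N4-C6, and each of them joins one molecule to the other. C8 is the carbon of the diazo unit and carries two methyl groups. N5 stands next to it with the positive formal charge, and N4 sits at the end of the unit with the negative one. C3 is the inner carbon of the triple bond and bears the methylene group that leads to the isopropyl ether oxygen. C6 is the terminal carbon, with its hydrogen. C8-N5, drawn double in `C[C:8](C)=[N+:5]=[N-:4]`, drops to a single bond. C3-C6, drawn triple in `[CH:6]#[C:3]COC(C)C`, drops to a double bond. The drawn product, `CC(C)OC[C:3]1=[CH:6][N:4]=[N:5][C:8]1(C)C`, holds a ring of five atoms: C3, C6, N4, N5 and C8.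

As drawn, from left to right, this step is a 1,3-dipolar cycloaddition of a diazo compound to an alkyne.

Where does the geometry come from? The saddle point and the minima on both sides were optimised at B3LYP-D3(BJ)/def2-SVP. At the saddle point the reacting atoms form a ring of five atoms. Each of the other levels below is a single point on those structures. Two questions are open. How high is the barrier at the geometry's own level, and how far do the numbers differ from one level to the next?

Here the level is B3LYP-D3(BJ)/def2-SVP in the gas phase, energies are told in electronic energy and a barrier is measured from the separated molecules, save where something else is named. The saddle point of this step stands at a barrier that comes to 9.3 kcal/mol above the separated molecules, in electronic energy at B3LYP-D3(BJ)/def2-SVP in the gas phase. Between the two ends of the step, the calculation has a reaction energy of -58.7 kcal/mol between the separate, relaxed molecules of the two sides, in electronic energy at B3LYP-D3(BJ)/def2-SVP in the gas phase.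

What does the first of the other levels make of these structures? Its single point on the saddle point gives a barrier that comes to 11.0 kcal/mol above the separated molecules, in electronic energy at M06-2X/6-31G(d)//B3LYP-D3(BJ)/def2-SVP in the gas phase. For the two ends of the step it yields a reaction energy of -64.6 kcal/mol between the separate, relaxed molecules of the two sides, in electronic energy at M06-2X/6-31G(d)//B3LYP-D3(BJ)/def2-SVP in the gas phase. How large is the shift in the barrier? In electronic energy in the gas phase, the change from B3LYP-D3(BJ)/def2-SVP to M06-2X/6-31G(d)//B3LYP-D3(BJ)/def2-SVP raises the barrier, counted from the separated molecules, by 1.7 kcal/mol.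

The next level takes up the same structures. On the saddle point it gives a barrier that comes to 12.2 kcal/mol above the separated molecules, in electronic energy at ωB97X-D/def2-SVP//B3LYP-D3(BJ)/def2-SVP in the gas phase. Its value for the two ends is a reaction energy of -65.1 kcal/mol between the separate, relaxed molecules of the two sides, in electronic energy at ωB97X-D/def2-SVP//B3LYP-D3(BJ)/def2-SVP in the gas phase. And the shift in the barrier at this level? In electronic energy in the gas phase, the change from B3LYP-D3(BJ)/def2-SVP to ωB97X-D/def2-SVP//B3LYP-D3(BJ)/def2-SVP raises the barrier, counted from the separated molecules, by 2.9 kcal/mol.

One level remains. What stands at the saddle point now is a barrier that comes to 14.1 kcal/mol above the separated molecules, in electronic energy at ωB97X-D/def2-TZVP//B3LYP-D3(BJ)/def2-SVP in the gas phase. The two ends of the step come out with a reaction energy of -60.1 kcal/mol between the separate, relaxed molecules of the two sides, in electronic energy at ωB97X-D/def2-TZVP//B3LYP-D3(BJ)/def2-SVP in the gas phase. What is the shift here? In electronic energy in the gas phase, the change from B3LYP-D3(BJ)/def2-SVP to ωB97X-D/def2-TZVP//B3LYP-D3(BJ)/def2-SVP raises the barrier, counted from the separated molecules, by 4.8 kcal/mol.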